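Let us start with what the forecaster could see: the structures, the bonds that change, the level and the medium. What it could not see is any number of the calculation. So we write the step on the board, as it saw it: `C[Si](C)(C)[C:3]1=[CH:6][C@@H:9](C)[S:2](=O)(=O)[CH2:7]1>>C[Si](C)(C)[C:3](/[CH:6]=[CH:9]/C)=[CH2:7].O=[S:2]=O`.

The step drawn here, read from left to right, is a cheletropic loss of sulfur dioxide from a 3-sulfolene to a diene.

Let us read the drawing slowly. The ring has five atoms: S2, C7, C3, C6 and C9. S2 carries two oxygens and is bonded to C7 and to C9. C3 bears the trimethylsilyl group, C9 bears a methyl group, and C7 is a methylene carbon. C3 and C6 share the ring double bond. Reading across the arrow, C9-S2 and C7-S2 break, C9-C6 rises to a double bond, C3-C7 rises to a double bond, and C6-C3 drops to a single bond. Sulfur dioxide leaves, and an open-chain diene remains.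

How high should the barrier be, from the drawing alone? The forecaster reasoned that the height would depend on how far the two carbon-sulfur bonds had to stretch before the new pi system began to compensate. It reasoned that the methyl group would stabilise the developing radical or allylic character at C9. The barrier should then sit somewhat below that of the unsubstituted ring. The forecaster judged that the trimethylsilyl group would ease the barrier slightly and would leave the pattern of bond breaking alone.

And the lengths at the saddle point? The forecaster argued that C9-S2 would be the weaker bond from the start. It expected C9-S2 to stretch farther than C7-S2. The forecaster pictured the carbon framework flattening toward the diene at that point. It concluded that this degree of progress would put the transition state in the middle of the path.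

Now we turn to the calculation. For everything on the energy side, the level is ωB97X-D/def2-SVP//B3LYP-D3(BJ)/def2-SVP in the gas phase and the energies are given in electronic energy, unless something else is named; a barrier is counted from the minimum at the reactant end of the path.

The climb out of the sulfone comes to a barrier of 27.9 kcal/mol in electronic energy above the minimum at the reactant end of the path at ωB97X-D/def2-SVP//B3LYP-D3(BJ)/def2-SVP in the gas phase. The blind forecast of 34.0 kcal/mol for the barrier in electronic energy above the minimum at the reactant end of the path at ωB97X-D/def2-SVP//B3LYP-D3(BJ)/def2-SVP in the gas phase lies 6.1 kcal/mol over the calculated value. Next on the board we write a 9.5 kcal/mol reaction energy in electronic energy between the minima at the two ends of the path at ωB97X-D/def2-SVP//B3LYP-D3(BJ)/def2-SVP in the gas phase. The path has a single stage.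

Let us take the methyl-bearing side of the ring now. The optimised structures have C9-S2 measuring 1.86 Å at the reactant end of the path and C9-S2 measuring 2.46 Å at the transition state. The forecast of 2.58 Å for C9-S2 is 0.12 Å longer than the calculated value and counts as a hit.

On the methylene side we find C7-S2 measuring 1.84 Å at the reactant end of the path and C7-S2 measuring 2.17 Å at the transition state. The forecast of 2.28 Å for C7-S2 is 0.11 Å longer than the calculated value and counts as a hit.

Now we leave distances and ask about electrons, where charges are IAO charges and bond orders are Wiberg bond orders in the IAO basis, at B3LYP-D3(BJ)/def2-SVP. At the sulfur we read S2 with a charge of 1.89 e at the reactant end of the path and S2 with a charge of 1.50 e at the transition state. The methyl-bearing carbon has C9 with a charge of -0.28 e at the reactant end of the path and C9 with a charge of -0.13 e at the transition state, and the methylene carbon has C7 with a charge of -0.44 e at the reactant end of the path and C7 with a charge of -0.34 e at the transition state.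

The two bonds to sulfur carry a bond order of 0.27 for C9-S2 and a bond order of 0.42 for C7-S2. In the carbon chain we write down a bond order of 1.40 for C9-C6, a bond order of 1.32 for C3-C7 and a bond order of 1.47 for C6-C3.

How far have the bonds to sulfur come? C9-S2 has covered 63% of the way to its product bond order, and C7-S2 has covered 46% of the way to its product bond order. The two breaking bonds have made 55% of their change in bond order on average. The saddle point has a synchronicity of 0.85 at the transition state.

As for its place on the path, the blind forecast that the transition state would be central holds: the saddle point is central.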